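The forecaster began with the drawn structures and the bonds that change. It saw no number of the calculation: no energy, no length, no bond order. The step as drawn is `CCC(=O)[N-:9][N+:2](C)=[CH2:5].C[CH:8]=[CH2:3]>>CCC(=O)[N:9]1[N:2](C)[CH2:5][C@@H:8](C)[CH2:3]1`. As drawn, from left to right, this step is a 1,3-dipolar cycloaddition of an azomethine imine to an alkene. Partner A is `[CH2:5]=[N+:2](C)[N-:9]C(=O)CC`, which bears N2, C5 and N9, and partner B is `[CH2:3]=[CH:8]C`, which bears C3 and C8.

What can be read off the drawing? N9 carries the acyl group and the formal negative charge. N2 carries a methyl group and the formal positive charge, and it is double-bonded to C5. C8 carries the methyl group of partner B, and C3 is the unsubstituted end of that double bond. C5-C8 and N9-C3 form in the same step. C5-N2 drops to a single bond, and C8-C3 drops to a single bond. The product holds a five-membered ring with two adjacent nitrogens.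

What did the structures suggest about the height of the barrier? The forecaster expected partner B to be a weak partner in either electron-demand sense. It reasoned that both partners would have to distort before their orbitals overlapped usefully, and that the barrier would rest on that need.

What of the two forming bonds? The forecaster pictured C5 as the more electrophilic dipole carbon and, probably mistakenly, the more substituted C8 as the more nucleophilic alkene carbon, which in such an alkene is normally the unsubstituted end, C3. It expected C5-C8 to be the shorter forming bond at the transition state. It mistakenly judged the acylated N9 to be the less nucleophilic terminus, though in an azomethine imine the end nitrogen is the more nucleophilic terminus, and it expected N9-C3 to stay longer.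

Where on the path should the saddle point lie? The forecaster reasoned that trading two pi bonds for two new single bonds would make the step strongly exothermic. It concluded that the transition state should lie early.

How many stages does the path have? The path has a single stage, and the saddle point carries a single imaginary frequency of 348i cm-1. Within that mode, C5-C8 makes up 75% of the stretching of the two forming bonds in the imaginary mode, and N9-C3 makes up 25% of the stretching of the two forming bonds in the imaginary mode.

How long are the forming bonds in the optimised saddle point? At the carbon end the calculation has C5-C8 measuring 2.22 Å at the transition state. The forecast of 2.20 Å for C5-C8 proved 0.02 Å too short, which counts as a hit. At the nitrogen end the structure shows N9-C3 measuring 2.28 Å. The forecast of 2.50 Å for N9-C3 proved 0.22 Å too long. As a yardstick, the calculation has C5-C8 measuring 1.55 Å at the product end of the path and N9-C3 measuring 1.47 Å.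

How far have the bonds come? Here by bond order is meant the Wiberg bond order in the IAO basis, by charge the IAO charge, at B3LYP-D3(BJ)/def2-SVP. The forming bonds show a C5-C8 bond order of 0.35 at the transition state and an N9-C3 bond order of 0.29. The two bonds drawn double in the reactants show a C5-N2 bond order of 1.40 and a C8-C3 bond order of 1.57. C5-C8 stands at 36% of its change in bond order, and N9-C3 stands at 29% of its change in bond order. The two forming bonds have made 32% of their change in bond order on average. As for the position of the saddle point, the blind forecast that the transition state would be early holds: the saddle point is early.

What does it cost to reach this geometry? Energies enter here, and unless the sentence names something else, read every energy as electronic energy with zero-point energy at ωB97M-V/def2-TZVP on geometries from B3LYP-D3(BJ)/def2-SVP in the gas phase and every barrier as measured from the separated molecules. Partner A needs 15.2 kcal/mol of electronic energy to distort partner A into its transition-state shape at B3LYP-D3(BJ)/def2-SVP in the gas phase. Partner B needs 7.0 kcal/mol of electronic energy to distort partner B into its transition-state shape at B3LYP-D3(BJ)/def2-SVP in the gas phase. Across the pair the calculation finds an electronic interaction energy of -13.3 kcal/mol between the two distorted partners at the transition state at B3LYP-D3(BJ)/def2-SVP in the gas phase. For the step as a whole, the computed figure is a reaction energy of -43.0 kcal/mol at ωB97M-V/def2-TZVP//B3LYP-D3(BJ)/def2-SVP in the gas phase, in electronic energy with zero-point energy, between the separate, relaxed molecules of the two sides.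

How high is the climb to the saddle point? Level after level on the same structures (the saddle point and the minima on both sides, from B3LYP-D3(BJ)/def2-SVP), the barrier in electronic energy with zero-point energy above the separated molecules in the gas phase reads 10.7 kcal/mol at B3LYP-D3(BJ)/def2-SVP, 14.1 kcal/mol at B3LYP-D3(BJ)/def2-TZVP, 14.7 kcal/mol at ωB97X-D/6-311+G(d,p), 13.2 kcal/mol at ωB97X-D/def2-SVP and 16.2 kcal/mol at ωB97M-V/def2-TZVP. The blind forecast of 22.0 kcal/mol for the barrier in electronic energy with zero-point energy above the separated molecules at ωB97M-V/def2-TZVP//B3LYP-D3(BJ)/def2-SVP in the gas phase proved 5.8 kcal/mol too high.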